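`[BH3-:6][NH3+:4].C/[N:8]=[CH:3]/C1CC1>>[BH2:6][NH2:4].C[NH:8][CH2:3]C1CC1`

`[BH3-:6][NH3+:4].C/[CH:3]=[N:8]/C>>[BH2:6][NH2:4].C[CH2:3][NH:8]C`

The pair shown is made of two reactions of a single class: from left to right as drawn, a transfer of two hydrogens from an amine borane to an imine each time.

Both members have the same amine borane on the left-hand side, with formal charges on B6 and N4, beside an imine with its C3-N8 double bond. Both right-hand sides hold an uncharged molecule of B6 and N4, each with two hydrogens, beside a secondary amine. Two bonds are new there, H4-N8 and H6-C3; two are gone, H4-N4 and B6-H6; and C3-N8 drops to a single bond. The one group that is changed is the group on C3: a cyclopropyl ring of three carbons, bonded to C3 through one ring carbon, in the cyclopropyl member, and a methyl group in the methyl member. On each side of both reactions this group stands directly on C3, an atom whose bonds change, with one atom, C3, between it and N8.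

For both members the reaction energy is taken between the separate, relaxed molecules of the two sides, right-hand side less left-hand side; the four reaction energies are electronic energies, computed at B3LYP-D3(BJ)/def2-SVP; a difference of 1.0 kcal/mol or less is too close to call; above that, the lower reaction energy is the more negative or less positive one; the four numbers rest on the structures optimised in the gas phase. In the gas phase the cyclopropyl member shows a reaction energy of -24.7 kcal/mol, the methyl member one of -26.5 kcal/mol; the methyl member's reaction energy is the lower of the two, by 1.8 kcal/mol. Taken in a conductor-like polarizable continuum model of toluene, the reaction energy is -18.3 kcal/mol in the cyclopropyl member's case and -20.1 kcal/mol in the methyl member's, so that the methyl member lies 1.8 kcal/mol lower. The methyl member's reaction energy less the cyclopropyl member's equals the energy of an exchange on paper, in which the methyl member's reaction runs forwards and the cyclopropyl member's backwards. Between the gas phase and the conductor-like model of toluene the shifts in reaction energy are +6.4 kcal/mol for the cyclopropyl member, +6.4 kcal/mol for the methyl member; the difference is -1.8 kcal/mol both times: unchanged to the tenth. For 151 pairs from 125 reactions of the class, signs aside, the median is 6.0 kcal/mol for a reaction energy's shift and 0.3 kcal/mol for a difference's change, and 0.6 kcal/mol bounds the change in eight pairs out of ten; for the 95 pairs that can be ranked in the gas phase, the ranking in the conductor-like model of toluene is the same in 93, reversed in none and too close to call in 2; this pair was itself counted. Looking ahead to the next pair of this class, the difference in the conductor-like model of toluene can be put equal to the one in the gas phase, a rule that is off by 0.6 kcal/mol or less eight times out of ten; the lower member stays the lower in 93 of 95 pairs that can be ranked; one reaction energy alone shifts by 6.0 kcal/mol in the median, at least double the 0.3 kcal/mol of a difference; agreement between the two settings is counted; the accuracy of the continuum model is a separate matter. The rule holds exactly here: the difference is the same to the tenth at both settings; the methyl member stays the lower member, in the gas phase and in the conductor-like model of toluene.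

How often such an estimate holds was counted on some computed cases of the class; for further cases it may hold less often.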